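The ethyl member: `CC[C:9]#[N+:6][O-:2].C[C:7]1=[CH:3]C1>>CC[C:9]1=[N:6][O:2][C@@:7]2(C)C[C@@H:3]12`. The vinyl member: `C=C[C:9]#[N+:6][O-:2].C[C:7]1=[CH:3]C1>>C=C[C:9]1=[N:6][O:2][C@:7]2(C)C[C@H:3]12`. One class holds both reactions shown: taken from left to right as drawn, either one is a 1,3-dipolar cycloaddition of a nitrile oxide to an alkene.

The ethyl member and the vinyl member share one left-hand partner, a cyclopropene with a methyl group on C7 and a hydrogen on C3, its C3-C7 bond drawn double. The other left-hand partner in each is a nitrile oxide: C9 is triply bonded to N6, and N6 is bonded to O2, with a positive formal charge on N6 and a negative one on O2. The right-hand side of each is one bicyclic molecule, in which a five-membered ring of C9, N6, O2, C7 and C3 shares C3-C7 with the three-membered ring. C9-C3 and O2-C7 are the new bonds. C9-N6 drops to a double bond, C3-C7 drops to a single bond, and the formal charges are gone. The changed group is ethyl in the ethyl member and vinyl in the vinyl member. On each side it sits directly on C9, an atom whose bonds change.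

The same structures, those optimised at B3LYP-D3(BJ)/def2-SVP, are used at both levels; a difference of 1.0 kcal/mol or less is too close to call; above that, the lower reaction energy is the more negative or less positive one; neither the kind of energy nor the medium changes: each number is an electronic reaction energy in the gas phase; a reaction energy is, for both members, the difference between the separate, relaxed molecules of the two sides, left-hand side subtracted from right-hand side. The reaction energies at B3LYP/def2-SVP are -61.3 kcal/mol (the ethyl member) and -62.8 kcal/mol (the vinyl member); the vinyl member's reaction energy is the lower of the two, by 1.5 kcal/mol. The ethyl member has a reaction energy of -67.6 kcal/mol at B3LYP-D3(BJ)/def2-SVP, the vinyl member one of -68.9 kcal/mol; the two differ by 1.3 kcal/mol, with the vinyl member the lower. Run the vinyl member's reaction forwards and the ethyl member's backwards, on paper: the energy of that exchange is the vinyl member's reaction energy less the ethyl member's. Putting B3LYP-D3(BJ)/def2-SVP in place of B3LYP/def2-SVP shifts the ethyl member's reaction energy by -6.3 kcal/mol and the vinyl member's by -6.1 kcal/mol; that takes the difference from -1.5 kcal/mol to -1.3 kcal/mol: a change of 0.2 kcal/mol. The count for this class covers 865 pairs built from 961 reactions: the median shift of a reaction energy is 7.4 kcal/mol in size, the median change of a difference 0.6 kcal/mol; eight in ten differences change by 1.3 kcal/mol or less; of 597 pairs with a lower member at B3LYP/def2-SVP, that member is still the lower at B3LYP-D3(BJ)/def2-SVP in 528, the other one in 8, and the call is too close in 61; that count includes this pair. In the case of one more pair from this class, carry the difference at B3LYP/def2-SVP over unchanged; eight times out of ten the difference at B3LYP-D3(BJ)/def2-SVP lies within 1.3 kcal/mol of that; the lower member stays the lower in 528 of 597 pairs that can be ranked; the 0.6 kcal/mol of a difference compares with 7.4 kcal/mol for a reaction energy on its own: at least double; agreement between the two settings is counted; the accuracy of either level is a separate matter. This pair: a change of 0.2 kcal/mol in the difference, within the 1.3 kcal/mol that covers eight pairs in ten; the ranking is the same both times: the vinyl member lies lower at B3LYP/def2-SVP and at B3LYP-D3(BJ)/def2-SVP.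

How often such an estimate holds was counted on some computed cases of the class; for further cases it may hold less often.

With the geometries unchanged, a better level, ωB97M-V/def2-TZVP, gives reaction energies of -74.2 kcal/mol for the ethyl member and -76.0 kcal/mol for the vinyl member.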